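Straight off the drawing, `C[N+:9]([C-:8](c1ccoc1)[CH:1]=[CH2:4])=[CH2:5]>>C[N:9]1[C:8](c2ccoc2)=[CH:1][CH2:4][CH2:5]1`: a methyl group sits on N9, next to the methylene end C5, and a furan ring sits on C8, next to the vinyl group whose methylene end is C4.

As drawn, from left to right, this step is a 1,5-electrocyclisation of a C-vinyl azomethine ylide.

Left side: one open-chain molecule, with formal charges of opposite sign on neighbouring atoms, plus on N9 and minus on C8. N9 has three partners: the methyl group, C8 by a single bond, and C5 by a double bond. C8 has the furan ring, joined through the ring carbon beta to oxygen, along with N9 and C1. C1 bears one hydrogen and is double-bonded to C4; C4 bears two hydrogens, as C5 does. Right side: one molecule with no formal charges, in which N9, C8, C1, C4 and C5 make a five-membered ring, with the furan ring on C8 and the methyl group on N9. C5-C4 forms, the one new bond, joining the two methylene ends. No pair of atoms loses its bond outright. N9-C5 drops to a single bond, C1-C4 drops to a single bond, and C8-C1 rises to a double bond.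

The energies are electronic, in the gas phase; a reaction energy is the difference between the reactant and the product, each at its lowest located minimum; only the level of the energy changes: the geometries are those of B3LYP-D3(BJ)/def2-SVP. The reaction energy of this step is -42.2 kcal/mol at M06-2X/def2-TZVP, -46.4 kcal/mol at ωB97M-V/def2-TZVP; the shift is -4.2 kcal/mol. Over 124 counted steps of this class, the shift has a median of -3.5 kcal/mol, eight of ten from -4.4 kcal/mol to -2.1 kcal/mol; this step, one of those counted, lies inside that span. Given a further step of the class, the estimate of the reaction energy at ωB97M-V/def2-TZVP is the value at M06-2X/def2-TZVP less 3.5 kcal/mol, allowing 1.4 kcal/mol, as far as that span reaches from the median; the margin is on the shift between the two levels alone, not on how accurate either level is. This step by the rule: -42.2 kcal/mol less 3.5 kcal/mol comes to -45.7 kcal/mol, against -46.4 kcal/mol at ωB97M-V/def2-TZVP; the difference, 0.7 kcal/mol, is inside the margin.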